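Let us walk through this case together. Begin with what the forecaster could see: the structures, the bonds that change, the level, the medium and the question asked. What could it not see? It had no number of any kind from the calculation, so you should put yourself in the same position and read the drawing with care.

Here is the reaction as drawn: `c1ccc([C:2]([CH:6]=[CH2:5])=[CH2:3])cc1.N#C[C:8]#[CH:4]>>N#C[C:8]1=[CH:4][CH2:3][C:2](c2ccccc2)=[CH:6][CH2:5]1`. As drawn, from left to right, this step is a Diels-Alder reaction with an alkyne as the dienophile. Partner A is `[CH2:5]=[CH:6][C:2](=[CH2:3])c1ccccc1`, which bears C2, C3, C5 and C6, and partner B is `[CH:4]#[C:8]C#N`, which bears C4 and C8.

What can you read off the drawing? The phenyl group stands on C2, and C3 and C5 are the two methylene ends. The cyano group stands on C8, and C4 carries the hydrogen. Two bonds form, C3-C4 and C5-C8, and a ring of six atoms closes in the product. C2-C6 rises to a double bond, while C2-C3 and C5-C6 each drop to a single bond. C8-C4 is drawn triple on the left and double on the right.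

What did the forecaster make of this? The forecaster reasoned that the cyano group would make the alkyne poor in electrons and would concentrate its acceptor character on C4. It reasoned that the phenyl group on C2 would act as a donor and would raise the electron density at C3. C3-C4 should then be the dominant contact and should stand short at the transition state. The forecaster argued that the need to bend the linear alkyne at its substituted end would hamper C5-C8, which should stay noticeably longer.

And the barrier? The forecaster expected an activated alkyne and a donor-bearing diene to lie beneath an unactivated pair. It reasoned that alkynes would be somewhat less reactive than alkenes, and that the diene would have to take up its planar cisoid shape with the phenyl group twisted. The forecaster reasoned that a strongly exothermic step would reach its transition state with the new bonds still long, so it expected an early transition state.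

Now turn to the calculation. What follows is electronic energy at B3LYP-D3(BJ)/def2-TZVP on geometries from B3LYP-D3(BJ)/def2-SVP in the gas phase, with each barrier counted from the separated molecules, wherever nothing else is named. The saddle point carries a single imaginary frequency of 412i cm-1, and the path has a single stage.

How high is the climb? The calculation's first figure is a 10.9 kcal/mol barrier at B3LYP-D3(BJ)/def2-SVP in the gas phase, in electronic energy, above the separated molecules. You can split that figure into its parts: the 13.0 kcal/mol of electronic energy to distort partner A, the 10.4 kcal/mol of electronic energy to distort partner B and the electronic interaction energy of -12.5 kcal/mol between them add up to the barrier of 10.9 kcal/mol in electronic energy above the separated molecules at B3LYP-D3(BJ)/def2-SVP in the gas phase. Of the two costs, the electronic distortion energy of partner B at B3LYP-D3(BJ)/def2-SVP in the gas phase, 10.4 kcal/mol, is smaller than that of partner A, 13.0 kcal/mol. The final figure is a 13.4 kcal/mol barrier at B3LYP-D3(BJ)/def2-TZVP//B3LYP-D3(BJ)/def2-SVP in the gas phase, in electronic energy, above the separated molecules. The blind forecast of 17.0 kcal/mol for the barrier in electronic energy above the separated molecules at B3LYP-D3(BJ)/def2-TZVP//B3LYP-D3(BJ)/def2-SVP in the gas phase proved 3.6 kcal/mol too high. The whole step comes to a reaction energy of -63.5 kcal/mol at B3LYP-D3(BJ)/def2-TZVP//B3LYP-D3(BJ)/def2-SVP in the gas phase, in electronic energy, between the separate, relaxed molecules of the two sides.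

What do the two new bonds look like at the saddle point? The optimised structure has C5-C8 measuring 2.65 Å at the transition state. The forecast of 2.42 Å for C5-C8 proved 0.23 Å too short. The other new bond appears as C3-C4 measuring 2.08 Å. The forecast of 2.18 Å for C3-C4 proved 0.10 Å too long, which counts as a hit. For comparison, the finished ring has C5-C8 measuring 1.51 Å at the product end of the path and C3-C4 measuring 1.50 Å.

Now for a second measure. Charges are IAO charges and bond orders are Wiberg bond orders in the IAO basis, at B3LYP-D3(BJ)/def2-SVP. The saddle point has C5-C8 with a bond order of 0.16 at the transition state and C3-C4 with a bond order of 0.40. Around the diene carbons you find C6-C2 with a bond order of 1.23, C2-C3 with a bond order of 1.46 and C5-C6 with a bond order of 1.70, and the alkyne carbons show C8-C4 with a bond order of 2.38. In the motion across the saddle point, of the stretching of the two forming bonds in the imaginary mode, C3-C4 makes up 76%. Along the path C3-C4 changes before C5-C8.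

How far along the path does all this put the transition state? C5-C8 stands at 16% of its change in bond order at the transition state, and C3-C4 stands at 38% of its change in bond order. On average the two forming bonds stand at 27% of their change in bond order. The blind forecast that the transition state would be early holds: the transition state is early.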